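`CC(C)(c1ccco1)[C:4]#[CH:2].C[S:1][OH:7]`

In the alkyne, C2 is the terminal carbon and carries one hydrogen, while C4 is joined to a quaternary carbon bearing two methyl groups and a furan ring, attached through the ring carbon next to the ring oxygen. In the sulfenic acid, S1 bears a methyl group and O7, and O7 bears H7. The reaction as drawn is `CC(C)(c1ccco1)[C:4]#[CH:2].C[S:1][OH:7]>>CC(C)(c1ccco1)[C:4](=[CH2:2])[S@@:1](C)=[O:7]`. As drawn, from left to right, this step is a syn addition of a sulfenic acid to an alkyne over five centres, giving the vinyl sulfoxide. The hydrogen H7 moves from O7 to the terminal carbon: O7-H7 breaks and C2-H7 forms. Sulfur attaches to the inner alkyne carbon, where C4-S1 forms. C2-C4, a triple bond in the alkyne, is drawn as a double bond in the product. What is new in the product is a methylene end at C2, with the former H7 as one of its two hydrogens, and a sulfoxide sulfur on C4. S1 now bears a doubly bonded O7 and is drawn with a defined configuration.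
Barriers from the separated molecules, in electronic energy, in the gas phase, on geometries optimised at B3LYP-D3(BJ)/def2-SVP. This step's barrier reads 3.0 kcal/mol at B3LYP-D3(BJ)/def2-SVP and 5.5 kcal/mol at B3LYP-D3(BJ)/def2-TZVP, a move by +2.5 kcal/mol. The median move among 338 steps of its class computed alike is +1.7 kcal/mol; between +1.2 kcal/mol and +2.8 kcal/mol fall eight of ten moves: this step lies inside that span. For a next step computed alike expect the barrier at B3LYP-D3(BJ)/def2-TZVP within 1.1 kcal/mol of its barrier at B3LYP-D3(BJ)/def2-SVP plus the class's median: among the steps counted the allowance covered eight of ten or more. With no median added, this step's two barriers, 3.0 kcal/mol and 5.5 kcal/mol, are 2.5 kcal/mol apart; counting the median in, the sum is 4.7 kcal/mol, the distance 0.8 kcal/mol: within the allowance. This step is itself among the 338 steps counted.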